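`[H]/N=[C:6](/N)[O:8]/[N:1]=C(/C)N`

Two bonds carry this rearrangement: C6-O8 breaks and C6-N1 forms. In the reactant `[H]/N=[C:6](/N)[O:8]/[N:1]=C(/C)N` the amidine carbon C6 is attached to O8, and O8 in turn is attached to the oxime-type nitrogen N1. In the product `[H]/N=[C:6](N)\[N+:1](=C(/C)N)[O-:8]` the same carbon is attached to N1, which is drawn with a formal positive charge, while O8 remains on N1 as a terminal oxygen with a formal negative charge. The carbon thus shifts from one atom to its direct neighbour, and the link between O8 and N1 is drawn as a single bond on both sides of the arrow. The amino groups, the methyl group and the imine hydrogen are spectators as drawn.

The saddle point and the minima on both sides of it were optimised at B3LYP-D3(BJ)/def2-SVP in the gas phase; every further level enters as a single point on those geometries. What this case can show is limited to one saddle point and three levels. How high is the barrier for moving C6 from O8 to N1? What does each of the other levels give for it, and for the energy of the charge-separated product relative to the reactant? By how much does each differ from the geometry's own level?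

A convention comes ahead of any energy: barriers are counted from the minimum at the reactant end of the path; unless something else is named they are given in electronic energy, in the gas phase, at B3LYP-D3(BJ)/def2-SVP. For the barrier, on the geometries optimised at B3LYP-D3(BJ)/def2-SVP, the saddle point's and those of the minima on both sides, the barrier in electronic energy above the minimum at the reactant end of the path in the gas phase comes to 56.3 kcal/mol at B3LYP-D3(BJ)/def2-SVP, 57.0 kcal/mol at B3LYP/def2-SVP and 57.5 kcal/mol at M06-2X/def2-TZVP.

The reaction energies are a separate matter. The optimisation level yields a reaction energy in electronic energy between the minima at the two ends of the path at B3LYP-D3(BJ)/def2-SVP in the gas phase that comes to 12.2 kcal/mol. The single point with the same basis set returns a reaction energy in electronic energy between the minima at the two ends of the path at B3LYP/def2-SVP//B3LYP-D3(BJ)/def2-SVP in the gas phase that comes to 14.2 kcal/mol. The third level has a reaction energy in electronic energy between the minima at the two ends of the path at M06-2X/def2-TZVP//B3LYP-D3(BJ)/def2-SVP in the gas phase that comes to 14.1 kcal/mol.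

There remain the shifts of the barrier against the geometry's own level, taken in the same order of levels. For the second level, in electronic energy in the gas phase, the change from B3LYP-D3(BJ)/def2-SVP to B3LYP/def2-SVP//B3LYP-D3(BJ)/def2-SVP moves the barrier, counted from the minimum at the reactant end of the path, by 0.7 kcal/mol, which counts as about the same. For the third, in electronic energy in the gas phase, the change from B3LYP-D3(BJ)/def2-SVP to M06-2X/def2-TZVP//B3LYP-D3(BJ)/def2-SVP raises the barrier, counted from the minimum at the reactant end of the path, by 1.2 kcal/mol.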